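The bonds to break in `O=C[C@H]1[C@H](c2ccccc2)[C@@H:1]2[CH:2]=[CH:8][C@H:3]1[C:9](=O)[O:5]2>>O=[C:9]=[O:5].O=C[C@H]1[C@H](c2ccccc2)[CH:1]=[CH:2][CH:8]=[CH:3]1` are two, C3-C9 and C1-O5, and their loss sets C9 and O5 free with the oxygen doubly bonded to C9 as carbon dioxide. The reactant is a single molecule whose skeleton holds a ring of six carbon atoms. That ring runs through C1, C2, C8 and C3 and closes through two further carbons, one bearing a formyl group and the other a phenyl group. C3 is bonded to the carbon with the formyl group, and C1 to the carbon with the phenyl group. C1 and C3 each bear one hydrogen, and C2 and C8 share the one double bond of the ring. A link of two atoms spans the ring as a cyclic ester: O5 is bonded to C1, C9 is bonded to C3, and C9 and O5 are bonded to each other. In the carbon dioxide, O5-C9 rises to a double bond. In the ring, C8-C2 drops to a single bond, and C3-C8 and C2-C1 each rise to a double bond. C1 and C3 now bear no atom outside the ring except one hydrogen each and, at their neighbours, nothing new.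

This reaction's class has a card (a summary in numbers, counted over reactions of one class), which rests on 30 reactions of our own computing; each is, as drawn, a retro-Diels-Alder loss of carbon dioxide from the bicyclic adduct of a 2-pyrone and an alkene; without exception they start from the adduct of 2-pyrone, methyl 2-pyrone-3-carboxylate or methyl 2-pyrone-5-carboxylate, and an alkene that bears two or three groups on its double bond. All energies here are electronic, at ωB97M-V/def2-TZVP//B3LYP-D3(BJ)/def2-SVP in the gas phase, and a barrier is measured from the minimum at the reactant end of the path. Half of the card's barriers lie under 38.5 kcal/mol, half over it; the middle eight tenths reach from 37.2 kcal/mol to 40.1 kcal/mol. As an estimate for a member left out, the median of the others has a mean absolute error of 1.2 kcal/mol; for 93% of the members it lies within two kcal/mol. The other members' median gives this reaction 38.5 kcal/mol. This reaction's barrier from the calculation itself is 37.6 kcal/mol. This barrier lies inside the span in which eight of ten of the card's barriers lie. By 0.9 kcal/mol the estimate is too high: a miss smaller than the card's mean error, 1.2 kcal/mol. At the saddle point, for C3-C9 eight of ten of the card's reactions have 1.77 Å to 1.85 Å, the card estimates 1.81 Å, and the calculation gives 1.78 Å; for C1-O5 eight of ten of the card's reactions have 2.11 Å to 2.23 Å, the card estimates 2.17 Å, and the calculation gives 2.20 Å.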